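`[CH:1]#[N+:9][S-:4].CS[CH:7]=[CH2:8]>>CS[C@H:7]1[CH:1]=[N:9][S:4][CH2:8]1`

`CC(C)C[C:1]#[N+:9][S-:4].CS[CH:7]=[CH2:8]>>CS[C@H:7]1[C:1](CC(C)C)=[N:9][S:4][CH2:8]1`

As drawn, from left to right, either reaction is a 1,3-dipolar cycloaddition of a nitrile sulfide to an alkene.

Same in both members: the alkene, methyl vinyl sulfide, with the sulfur of its methylsulfanyl group on C7 and a methylene end at C8, joined by the C7-C8 double bond. Same too is the reacting chain of the nitrile sulfide: C1 triple-bonded to N9, N9 bonded to S4, a formal plus charge on N9 and a formal minus charge on S4. In the hydrogen member and in the isobutyl member alike, two bonds form: C1-C7 and S4-C8. No drawn bond breaks. C7-C8 drops to a single bond, and C1-N9 goes from triple to double. The one group that differs sits on C1: a hydrogen atom in the hydrogen member, an isobutyl group in the isobutyl member, attached through its methylene carbon. That places the change directly on an atom that gains a bond. Each product is a neutral five-membered ring of three carbons, one nitrogen and one sulfur. In that ring, C1 is double-bonded to N9, and S4 sits between N9 and C8. The methylsulfanyl group stays on C7, and the hydrogen or isobutyl group stays on C1.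

Two barriers that lie 1.0 kcal/mol or less apart count as too close to call; the numbers compared are electronic energies at B3LYP-D3(BJ)/def2-SVP; the energies in both media rest on the geometries optimised in the gas phase; a barrier means, for both members, the height above the separated molecules.

The hydrogen member comes to a barrier of 5.9 kcal/mol in the gas phase, the isobutyl member to one of 4.8 kcal/mol: the two lie 1.1 kcal/mol apart, and the isobutyl member has the lower barrier.

For the hydrogen member the barrier in a conductor-like polarizable continuum model of acetonitrile is 9.1 kcal/mol, for the isobutyl member it is 9.0 kcal/mol, a gap of 0.1 kcal/mol: too close to call.

Between the gas phase and the conductor-like model of acetonitrile the two barriers move by +3.2 kcal/mol (the hydrogen member) and +4.2 kcal/mol (the isobutyl member); the gap, the isobutyl member's barrier less the hydrogen member's, goes from -1.1 kcal/mol to -0.1 kcal/mol: a move of 1.0 kcal/mol.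

Over 522 counted pairs, made of 364 reactions of this class, the sizes of the moves have these medians: 2.9 kcal/mol for a barrier, 0.6 kcal/mol for a gap; for eight of ten gaps the move is 1.2 kcal/mol or less; 284 of the pairs have a gap that is called in the gas phase: in the conductor-like model of acetonitrile the order is kept in 235 of these, turned round in 1 and too close to call in 48; the count takes in this pair too.

As for a further pair of this class, carry the gap over from the gas phase to the conductor-like model of acetonitrile unchanged and allow 1.2 kcal/mol, which covers eight cases of ten; the barriers themselves move at least twice as far: 2.9 kcal/mol in the median against 0.6 kcal/mol; what is counted is what the change of medium does to a pair's gap, not the error of the continuum model.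

The gap of this pair moves by 1.0 kcal/mol, which lies within the 1.2 kcal/mol that covers eight cases of ten; the order of the two is called in the gas phase and too close to call in the conductor-like model of acetonitrile.

How often such an estimate holds was counted on some computed cases of the class; for further cases it may hold less often.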